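What the forecaster could see was the drawn structures, the bonds that change, the kind of calculation and the medium; what it could not see was any number. As a chemist I would start from the same drawing, `CC(=O)[C:9](C)=[N+:7]=[N-:2].c1coc([C:1]#[CH:6])c1>>CC(=O)[C@:9]1(C)[N:7]=[N:2][CH:6]=[C:1]1c1ccco1`. As drawn, from left to right, this step is a 1,3-dipolar cycloaddition of a diazo compound to an alkyne. Partner A is `CC(=O)[C:9](C)=[N+:7]=[N-:2]`, which bears N2, N7 and C9, and partner B is `[CH:6]#[C:1]c1ccco1`, which bears C1 and C6. C9 bears a methyl group and an acetyl group. C1 bears the furan ring, and C6 bears a hydrogen. Two bonds form, C9-C1 and N2-C6, and a ring of five atoms closes. C9-N7 drops to a single bond, and C1-C6 goes from triple to double in the drawing. The path taken up here is the s-trans one: the oxygen of the acetyl carbonyl lies on the side of its bond to C9 away from the double bond C9-N7.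

The forecaster reasoned, mistakenly, that the s-trans arrangement would give up part of the conjugation between the carbonyl and the diazo unit; in fact the s-trans form of this diazo ketone keeps that conjugation, as the s-cis form does. That supposed loss should cost some energy, and the forecaster thought an alkyne would be a poorer partner than an alkene. The forecaster judged that these two costs would set the height of the barrier. The forecaster expected C9-C1 to be the longer partial bond between two substituted carbons, and it expected N2-C6 to be the more advanced bond at the terminal carbon. Both partial bonds should still be long against their final lengths. The alkyne should have only started to bend, so the forecaster concluded that the transition state would be early.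

Now the optimised structures. The new carbon-carbon bond ends up with a C9-C1 distance of 1.51 Å at the product end of the path, and the saddle point has a C9-C1 distance of 2.36 Å at the transition state. The forecast of 2.55 Å for C9-C1 is 0.19 Å longer than the calculated value. The new nitrogen-carbon bond ends up with an N2-C6 distance of 1.41 Å at the product end of the path, and the saddle point has an N2-C6 distance of 2.12 Å at the transition state. The forecast of 2.25 Å for N2-C6 is 0.13 Å longer than the calculated value and counts as a hit.

Next comes the look of the saddle point. By bond order is meant the Wiberg bond order in the IAO basis, by charge the IAO charge, at B3LYP-D3(BJ)/def2-SVP. How far have the two new bonds come? The structure carries a bond order of 0.26 for C9-C1 at the transition state and a bond order of 0.34 for N2-C6. Among the bonds already in place it has a bond order of 1.26 for C9-N7, a bond order of 2.42 for C1-C6 and a bond order of 2.25 for N7-N2. In terms of progress, C9-C1 has made 26% of its change in bond order, and N2-C6 has made 30% of its change in bond order. The two forming bonds have made 28% of their change in bond order on average. The blind forecast that the transition state would be early holds: the saddle point is early. Along the path the bonds change in one stage.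

Between the two molecules, partner A has given up 0.08 e of charge at the transition state, and partner B has taken up 0.08 e of charge at the transition state. For the frontier orbitals, the gap from the HOMO of partner B to the LUMO of partner A at B3LYP-D3(BJ)/def2-SVP, 4.2 eV, is smaller than the gap from the HOMO of partner A to the LUMO of partner B at B3LYP-D3(BJ)/def2-SVP, 5.6 eV.

That leaves the energy of the step. Here the level is ωB97M-V/def2-TZVP//B3LYP-D3(BJ)/def2-SVP in the gas phase, energies are told in electronic energy and a barrier is measured from the separated molecules, save where something else is named. The calculation gives a reaction energy of -53.9 kcal/mol between the separate, relaxed molecules of the two sides, in electronic energy at ωB97M-V/def2-TZVP//B3LYP-D3(BJ)/def2-SVP in the gas phase. The climb to the saddle point comes out as a 16.7 kcal/mol barrier above the separated molecules, in electronic energy at ωB97M-V/def2-TZVP//B3LYP-D3(BJ)/def2-SVP in the gas phase. The blind forecast of 15.5 kcal/mol for the barrier in electronic energy above the separated molecules at ωB97M-V/def2-TZVP//B3LYP-D3(BJ)/def2-SVP in the gas phase lies 1.2 kcal/mol under the calculated value and counts as a hit.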